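Notes to self on the boat-shaped rearrangement of `C=C(C)OC/C=C/COC` to `C=C[C@@H](COC)CC(C)=O`. What the forecaster could see: the two drawn structures, the list of bonds that change, the level, the medium and the question asked. What stayed hidden from it: every number of the calculation, so each length and each energy below was out of its sight.

The labelled reaction is `COC/[CH:4]=[CH:8]/[CH2:3][O:6][C:7](C)=[CH2:5]>>COC[C@@H:4]([CH2:5][C:7](C)=[O:6])[CH:8]=[CH2:3]`. Reading it off the drawing: C5 is the methylene end of the vinyl ether, C7 carries a methyl group and O6, and O6 is tied to C3. C3 is joined to C8, C8 to C4, and C4 carries the methoxymethyl group. In the step C5-C4 forms and O6-C3 breaks. C7-O6 rises to a double bond, C3-C8 rises to a double bond, C5-C7 drops to a single bond and C8-C4 drops to a single bond. The reacting atoms form a ring of six atoms at the saddle point, and the shape asked about is the boat.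

Now the forecast, in short. The forecaster reasoned that the methyl group on C7 would help the developing carbonyl and bring the barrier down somewhat. It thought the methoxymethyl group on C4 would act mainly as a spectator that costs a small penalty in the boat. The forecaster argued that the boat itself should cost extra through eclipsing across the ring, and it expected the barrier to land above that of a chair. On the geometry, the forecaster pictured bond breaking running a little in front of bond making. It reasoned that the carbon-oxygen bond should already be stretched while the new carbon-carbon bond would still be long. It also assumed that a boat would leave the forming bond longer than a chair does. The forecaster judged one bond to be about midway broken and the other short of midway formed, and it concluded that the transition state would sit in the middle of the path.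

On to the calculated geometry, bond by bond. For the forming bond the optimised saddle point has a C5-C4 distance of 2.40 Å at the transition state, against a C5-C4 distance of 1.54 Å at the product end of the path. The blind forecast of 2.30 Å for C5-C4 at the transition state is 0.10 Å shorter than the calculated value and counts as a hit. For the breaking bond the same structure shows an O6-C3 distance of 1.95 Å, where the starting ether has an O6-C3 distance of 1.42 Å at the reactant end of the path. On that second distance, the blind forecast of 1.92 Å for O6-C3 at the transition state is 0.03 Å shorter than the calculated value and counts as a hit. The structure is a true saddle point with a single imaginary frequency of 413i cm-1.

How far have the bonds come? A convention for my later self: the bond orders are of Wiberg's kind, in the IAO basis and the charges are IAO charges, at B3LYP-D3(BJ)/def2-SVP. The two bonds of the list that form and break carry a bond order of 0.29 for C5-C4 at the transition state and a bond order of 0.41 for O6-C3. In terms of progress, C5-C4 stands at 30% of its change in bond order, and O6-C3 stands at 57% of its change in bond order. For the pair, the two forming and breaking bonds have made 43% of their change in bond order on average. As to where the saddle point lies on the path, the blind forecast that the transition state would be central holds: the saddle point is central.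

The four bonds that only change order are worth a line too. The oxygen side has a bond order of 1.38 for C7-O6 at the transition state and a bond order of 1.48 for C5-C7. The allyl side has a bond order of 1.40 for C3-C8 and a bond order of 1.50 for C8-C4. The computed measure of evenness is a synchronicity of 0.69 at the transition state.

Energies come at the end of these notes. The convention for them: what follows is electronic energy with zero-point energy at ωB97M-V/def2-TZVP on geometries from B3LYP-D3(BJ)/def2-SVP in the gas phase wherever nothing else is named, with each barrier counted from the reactant at its lowest located minimum. The product side comes out with a reaction energy of -19.7 kcal/mol in electronic energy with zero-point energy between the separate, relaxed molecules of the two sides at ωB97M-V/def2-TZVP//B3LYP-D3(BJ)/def2-SVP in the gas phase. How high is the climb? Across the methods tried, the barrier in electronic energy with zero-point energy above the reactant at its lowest located minimum in the gas phase, always with the saddle point and the minima on both sides as optimised at B3LYP-D3(BJ)/def2-SVP, comes to 29.1 kcal/mol at B3LYP-D3(BJ)/def2-SVP, 27.2 kcal/mol at B3LYP-D3(BJ)/6-31G(d), 32.6 kcal/mol at PBE0-D3(BJ)/def2-SVP, 31.3 kcal/mol at PBE0-D3(BJ)/def2-TZVP and 35.0 kcal/mol at ωB97M-V/def2-TZVP. Concerning that final value, the blind forecast of 33.0 kcal/mol for the barrier in electronic energy with zero-point energy above the reactant at its lowest located minimum at ωB97M-V/def2-TZVP//B3LYP-D3(BJ)/def2-SVP in the gas phase lies 2.0 kcal/mol under the calculated value and counts as a hit.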